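For the step `C[C:6](=[C:9]=O)[CH:2]=[C:8](C)C>>C[C:6]12[C:9](=O)[CH:2]1[C:8]2(C)C`, how far apart do the barriers from two kinds of calculation on one set of geometries lie, does this step go with its class, and what is to be allowed for on a next step of the class? The reactant `C[C:6](=[C:9]=O)[CH:2]=[C:8](C)C` is a ketene: C9 carries the oxygen by a double bond and is doubly bonded to C6, and C6 carries a methyl group and the alkenyl group that begins at C2. Next along the chain, C2 bears one hydrogen and is doubly bonded to C8, which carries two methyl groups. Sorted by what happens to the bonds, this step stands with steps that start from one molecule, from a public data set, recomputed alike, in which likewise two carbon-carbon bonds form and two carbon-carbon double bonds become single bonds. For the class it counts which bonds change and which of them share an atom, nothing else in the molecule; no member has more than 9 non-hydrogen atoms. Four carbon atoms react, linked in the chain C9, C6, C2, C8. The new bond C6-C8 forms across C2, and the new bond C2-C9 forms across C6. C6-C9 drops to a single bond, and C8-C2 drops to a single bond. The product `C[C:8]1(C)[CH:2]2[C:9](=O)[C:6]21C` has two new three-membered rings, one of C6, C2 and C8 and one of C6, C9 and C2, and they share the C6-C2 bond. C6 now bears three ring bonds and its methyl group, C2 three ring bonds and its hydrogen, C8 two ring bonds and its two methyl groups, and C9 two ring bonds and the ketone oxygen. Geometries from B3LYP-D3(BJ)/def2-SVP; on them electronic energies in the gas phase, barriers from the minimum at the reactant end of the path. +1.4 kcal/mol: by so much this step's barrier moves from M06-2X/def2-TZVP, 57.3 kcal/mol, to ωB97M-V/def2-TZVP, 58.7 kcal/mol. The class's own record, 53 steps computed alike: a median move of -0.8 kcal/mol, eight of ten from -2.1 kcal/mol to +1.3 kcal/mol: this step lies over the upper end of that span. The class's median move, -0.8 kcal/mol, is smaller than the allowance, so it is the allowance that counts; for a next step of this class computed alike, add the class's median to its barrier at M06-2X/def2-TZVP and allow 2.1 kcal/mol either way for the barrier at ωB97M-V/def2-TZVP: the sum lay that near in eight of ten or more of the steps counted. With nothing added this step's barriers at M06-2X/def2-TZVP and at ωB97M-V/def2-TZVP lie 1.4 kcal/mol apart; with the median added the sum reads 56.5 kcal/mol and misses by 2.2 kcal/mol: outside the allowance; for this one step adding the median widens the miss. This step is itself among the 53 steps counted.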